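The forecaster thought at once of a sigmatropic shift of an allyl vinyl ether. I start where it started, with the drawing. The reactant is `CC(C)/[CH:6]=[CH:8]/[O:9][CH2:5]/[CH:7]=[CH:2]/C`. The product is `CC(C)[C@H:6]([C@@H:2](C)[CH:7]=[CH2:5])[CH:8]=[O:9]`. I read the changes off these two. O9-C5 breaks. C6-C2 forms. C8-O9 rises to a double bond, and that gives the aldehyde group. C5-C7 rises to a double bond as well. C6-C8 drops to a single bond. C7-C2 drops to a single bond. The isopropyl group stands on C6 and the methyl group on C2. Six atoms take part, and they close a ring among themselves. I commit to that bookkeeping and move on.

Now the forecaster's reasoning on the barrier. It reasoned that the unsubstituted parent of this type would set the baseline. The forecaster argued that a whole sigma bond had to be given up, and it thought that the cyclic array would pay back only part of that cost. It expected the alkyl groups on the two joining carbons to push the barrier up somewhat. It also expected the functional and the gas-phase treatment to pull the number down slightly. From these two corrections it guessed its value.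

Then the geometry. The forecaster pictured a long forming carbon-carbon contact. It expected the breaking carbon-oxygen bond to be stretched beyond its normal length. The forecaster reasoned that substituents on both joining carbons would give the transition state a dissociative character, and that this would lengthen the forming bond. On position, the forecaster judged that bond making and bond breaking would be about equally advanced. It assumed that the reaction would be close to thermoneutral, so it expected a central transition state.

That is the forecast. Now I go through the calculation, one item at a time.

I take the shape of the saddle point as my starting item. The reacting atoms form a ring of six atoms in a chair. The optimised saddle point carries a single imaginary frequency of 399i cm-1. I ask which bond moves in that mode: O9-C5 makes up 60% of the stretching of the two forming and breaking bonds in the imaginary mode.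

Next, the forming bond. The saddle point has C6-C2 at 2.39 Å at the transition state. On this distance, the forecast of 2.30 Å for C6-C2 is 0.09 Å shorter than the calculated value and counts as a hit. For reference I note where it ends up, which is C6-C2 at 1.55 Å at the product end of the path.

Next, the breaking bond. It starts with O9-C5 at 1.42 Å at the reactant end of the path. I then look at the saddle point and find O9-C5 at 1.99 Å at the transition state. The forecast of 1.92 Å for O9-C5 is 0.07 Å shorter than the calculated value and counts as a hit.

Now the energy. I need a convention before I quote anything: energies are given in electronic energy at PBE0-D3(BJ)/def2-TZVP//B3LYP-D3(BJ)/def2-SVP in the gas phase, unless something else is named, and a barrier is counted from the minimum at the reactant end of the path. How does the climb depend on the functional? I check two other levels. One of them yields a barrier of 24.7 kcal/mol in electronic energy above the minimum at the reactant end of the path at B3LYP-D3(BJ)/def2-TZVP//B3LYP-D3(BJ)/def2-SVP in the gas phase. Another yields a barrier of 32.5 kcal/mol in electronic energy above the minimum at the reactant end of the path at M06-2X/6-31G(d)//B3LYP-D3(BJ)/def2-SVP in the gas phase. I keep those two as the spread and turn to the reference level. There the climb comes out as a barrier of 28.1 kcal/mol in electronic energy above the minimum at the reactant end of the path at PBE0-D3(BJ)/def2-TZVP//B3LYP-D3(BJ)/def2-SVP in the gas phase. As for the height, the blind forecast of 27.0 kcal/mol for the barrier in electronic energy above the minimum at the reactant end of the path at PBE0-D3(BJ)/def2-TZVP//B3LYP-D3(BJ)/def2-SVP in the gas phase lies 1.1 kcal/mol under the calculated value and counts as a hit.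

I also want the other end of the path. The calculation finds a reaction energy in electronic energy between the minima at the two ends of the path at PBE0-D3(BJ)/def2-TZVP//B3LYP-D3(BJ)/def2-SVP in the gas phase that comes to -13.6 kcal/mol. At this level the reaction runs further downhill than the forecaster's guess of close to thermoneutral.

One item is left. How far along do the bonds stand at the saddle point? I need a definition here too: bond orders are Wiberg bond orders in the IAO basis and charges are IAO charges, at B3LYP-D3(BJ)/def2-SVP. I take the two sigma bonds in turn. For the new bond, C6-C2 has made 32% of its change in bond order at the transition state. For the old one, O9-C5 has made 60% of its change in bond order. By this measure bond breaking runs ahead of bond making, whereas the forecaster had expected them to be about equally advanced. The four bonds around the ring come next. I find a C8-O9 bond order of 1.43 and a C5-C7 bond order of 1.44. The remaining two show a C6-C8 bond order of 1.46 and a C7-C2 bond order of 1.48. The mean closes the count: on average the two forming and breaking bonds stand at 46% of their change in bond order. Turning to where the saddle point sits on the path, the blind forecast that the transition state would be central holds: the transition state is central.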